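A: Start from the groups. In `CC(C)[C:4]1=[CH:9][CH2:5][N:6]=[N:1][C@@H:8]1C` C8 carries a methyl group and one hydrogen, C4 beside it carries the isopropyl group, and C5 is a plain methylene joined to C9.

B: And N1 and N6?

A: They are doubly bonded to each other inside the six-membered ring, with N1 on C8 and N6 on C5. The whole step is `CC(C)[C:4]1=[CH:9][CH2:5][N:6]=[N:1][C@@H:8]1C>>CC(C)/[C:4]([CH:9]=[CH2:5])=[CH:8]\C.[N:6]#[N:1]`.

B: What is it?

A: The step drawn here, read from left to right, is a retro-Diels-Alder loss of dinitrogen from a 3,6-dihydropyridazine to a diene.

B: Which bonds change?

A: C5-N6 and C8-N1 break, C5-C9 and C4-C8 rise to a double bond, C9-C4 drops to a single bond, and N1 and N6 leave as dinitrogen.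

B: How high should the barrier be, from the structures alone?

A: The forecaster reasoned that the nitrogen pair was already set up to form the triple bond. The barrier would then be low for a ring-opening.

B: And the energy of the whole step?

A: The forecaster expected a large downhill step because the gain on completing dinitrogen and forming a conjugated diene should outweigh the two carbon-nitrogen bonds lost.

B: Before any figure, what is the convention?

A: Barriers are counted from the reactant at its lowest located minimum; unless something else is named they are given in electronic energy, in the gas phase, at ωB97M-V/def2-TZVP//B3LYP-D3(BJ)/def2-SVP.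

B: So how high is it?

A: The calculation gives a barrier of 12.5 kcal/mol in electronic energy above the reactant at its lowest located minimum at ωB97M-V/def2-TZVP//B3LYP-D3(BJ)/def2-SVP in the gas phase. The blind forecast of 24.0 kcal/mol for the barrier in electronic energy above the reactant at its lowest located minimum at ωB97M-V/def2-TZVP//B3LYP-D3(BJ)/def2-SVP in the gas phase came out 11.5 kcal/mol too high.

B: What do other levels give on the same geometries?

A: On the geometries optimised at B3LYP-D3(BJ)/def2-SVP, the saddle point's and those of the minima on both sides, the barrier in electronic energy above the reactant at its lowest located minimum in the gas phase comes to 9.5 kcal/mol at B3LYP-D3(BJ)/def2-SVP, 13.3 kcal/mol at PBE0-D3(BJ)/def2-SVP, 15.0 kcal/mol at ωB97X-D/def2-SVP, 13.4 kcal/mol at ωB97X-D/def2-TZVP and 12.5 kcal/mol at ωB97M-V/def2-TZVP.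

B: And set against the level of the geometry itself?

A: In electronic energy in the gas phase, the change from B3LYP-D3(BJ)/def2-SVP to PBE0-D3(BJ)/def2-SVP//B3LYP-D3(BJ)/def2-SVP raises the barrier, counted from the reactant at its lowest located minimum, by 3.8 kcal/mol. Next, in electronic energy in the gas phase, the change from B3LYP-D3(BJ)/def2-SVP to ωB97X-D/def2-SVP//B3LYP-D3(BJ)/def2-SVP raises the barrier, counted from the reactant at its lowest located minimum, by 5.5 kcal/mol. With the triple-zeta basis, in electronic energy in the gas phase, the change from B3LYP-D3(BJ)/def2-SVP to ωB97X-D/def2-TZVP//B3LYP-D3(BJ)/def2-SVP raises the barrier, counted from the reactant at its lowest located minimum, by 3.9 kcal/mol.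

B: What happens with a continuum around the molecule?

A: Going from the gas phase to a conductor-like polarizable continuum model of acetonitrile at B3LYP-D3(BJ)/def2-SVP, in electronic energy, raises the barrier, counted from the reactant at its lowest located minimum, by 2.1 kcal/mol, and going from the gas phase to the SMD (solvation model based on density) continuum model of acetonitrile at B3LYP-D3(BJ)/def2-SVP, in electronic energy, raises the barrier, counted from the reactant at its lowest located minimum, by 2.5 kcal/mol. For the other solvent, going from the gas phase to a conductor-like polarizable continuum model of toluene at B3LYP-D3(BJ)/def2-SVP, in electronic energy, raises the barrier, counted from the reactant at its lowest located minimum, by 1.1 kcal/mol, and going from the gas phase to the SMD (solvation model based on density) continuum model of toluene at B3LYP-D3(BJ)/def2-SVP, in electronic energy, raises the barrier, counted from the reactant at its lowest located minimum, by 1.4 kcal/mol.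

B: Where does the step lead?

A: The path ends with a -34.9 kcal/mol reaction energy in electronic energy between the minima at the two ends of the path at ωB97M-V/def2-TZVP//B3LYP-D3(BJ)/def2-SVP in the gas phase. Beside it stands a -31.2 kcal/mol reaction energy in electronic energy between the minima at the two ends of the path at B3LYP-D3(BJ)/def2-SVP in the gas phase. The third figure is a -32.2 kcal/mol reaction energy in electronic energy between the separate, relaxed molecules of the two sides at ωB97M-V/def2-TZVP//B3LYP-D3(BJ)/def2-SVP in the gas phase. The blind forecast of -45.0 kcal/mol for the reaction energy in electronic energy between the separate, relaxed molecules of the two sides at ωB97M-V/def2-TZVP//B3LYP-D3(BJ)/def2-SVP in the gas phase came out 12.8 kcal/mol too low.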